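Exam question: in the step `O=[c:5]1[o:6][n:4][c:8](-[c:9]2ccoc2)[o:2]1>>O=[C:5]=[O:6].c1c[c:9]([N:4]=[C:8]=[O:2])co1`, what is each molecule, and which bonds between the labelled atoms are new and which are gone?

The reactant `O=[c:5]1[o:6][n:4][c:8](-[c:9]2ccoc2)[o:2]1` carries a furan ring on C8, joined through the furan carbon C9, and a carbonyl oxygen on C5. The step drawn here, read from left to right, is a loss of carbon dioxide from a dioxazolone to an isocyanate (the Lossen type).

The dioxazolone is a five-membered ring holding two carbons, two oxygens and one nitrogen. Apart from the carbonyl oxygen, the furan ring is its sole substituent, and N4 bears no group of its own. C9 is the beta carbon of the furan, with one carbon between it and the furan oxygen. In the ring, O6 is bonded to N4 and to C5, and O2 is bonded to C5 and to C8.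

The product side holds two separate molecules. Carbon dioxide `O=[C:5]=[O:6]` is built from C5, O6 and the carbonyl oxygen. The isocyanate `[O:2]=[C:8]=[N:4][c:9]1ccoc1` is built from the furan ring, N4, C8 and O2, with the furan now bonded to nitrogen through C9.

The new bond is C9-N4. The bonds C9-C8, N4-O6 and C5-O2 are gone. O6-C5 rises to a double bond in carbon dioxide, and C8-O2 rises to a double bond in the isocyanate.

In this class one molecule becomes two; the geometries, the harmonic frequencies and the energies all come from one level, B3LYP-D3(BJ)/def2-SVP in the gas phase; both reaction energies are differences between the separate, relaxed molecules of the two sides, product side less reactant side; each species counts as an ideal gas at 1 atm, 298.15 K. A correction of -14.1 kcal/mol leads from this step's reaction energy of -38.7 kcal/mol in electronic energy to -52.8 kcal/mol in free energy. By itself the entropy term is -12.7 kcal/mol: each of the two products has translation and rotation of its own, where the one reactant had a single share; zero-point energy and thermal enthalpy make up the other -1.4 kcal/mol of the correction. Whatever the class, over 8,144 computed steps in which one molecule becomes two, the largest with 24 non-hydrogen atoms, around a median of -15.1 kcal/mol, four in five of the corrections lie from -17.1 kcal/mol to -13.3 kcal/mol; so a step of no known class is estimated by its electronic reaction energy less 15.1 kcal/mol, with 2.0 kcal/mol as the margin. The margin is too narrow for some kinds of splitting, though, which take off about 18 kcal/mol. Counting this class alone, 256 steps give a median correction of -14.1 kcal/mol, four in five between -14.6 kcal/mol and -13.7 kcal/mol; the step told here stands inside that range. For a further step of the class: take 14.1 kcal/mol off its electronic reaction energy to obtain the one in free energy; margin 0.5 kcal/mol, that range's farthest reach from its median; such a margin covers the correction alone and says nothing of how accurate either reaction energy is. On this step, by the count of molecules alone, -38.7 kcal/mol less 15.1 kcal/mol gives -53.8 kcal/mol, 1.0 kcal/mol from the computed -52.8 kcal/mol: inside the count's margin of 2.0 kcal/mol. The class's rule on this step: -38.7 kcal/mol less 14.1 kcal/mol gives -52.8 kcal/mol, which is the computed value to the tenth; here the class's rule comes nearer.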